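`CO[C:4]1=[CH:5]C[CH:1]=[CH:7]1.C[CH:6]=[O:2]`

Six atoms carry every change in this step, and they close into a ring at the saddle point: C1, C7, C4 and C5 of the diene `COC1=CCC=C1`, C6 and O2 of the aldehyde `CC=O`. With labels the whole reaction is `CO[C:4]1=[CH:5]C[CH:1]=[CH:7]1.C[CH:6]=[O:2]>>CO[C:4]1=[CH:7][C@@H:1]2C[C@H:5]1[C@@H:6](C)[O:2]2`. What can be read from the drawing alone? C5-C6 forms and C1-O2 forms. C5-C4 drops to a single bond, and so does C7-C1. C4-C7 rises to a double bond, with the methoxy group still attached to C4. C6-O2 drops to a single bond, and the oxygen ends up as a bridge in the bicyclic product `COC1=C[C@@H]2C[C@H]1[C@@H](C)O2`. The approach located in the calculation is the exo one.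

That much is bookkeeping. How high is the saddle point, and how does the number depend on the level that is asked? Before any energy is quoted, its convention has to be fixed: what follows is electronic energy at B3LYP-D3(BJ)/def2-SVP in the gas phase wherever nothing else is named, with each barrier counted from the separated molecules. The saddle point and the minima on both sides were optimised at that level; every other level named below is a single point on those structures.

What does the geometry's own level say of the climb? The optimised structures yield a barrier in electronic energy above the separated molecules at B3LYP-D3(BJ)/def2-SVP in the gas phase that comes to 16.0 kcal/mol. And of the balance between the two sides? Here the computed answer is a reaction energy of -10.3 kcal/mol in electronic energy between the separate, relaxed molecules of the two sides at B3LYP-D3(BJ)/def2-SVP in the gas phase.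

Now the same questions, level by level. What comes out when the closely named level without the added term and with the other basis set is put on these structures? It returns a barrier in electronic energy above the separated molecules at B3LYP/6-31G(d)//B3LYP-D3(BJ)/def2-SVP in the gas phase that comes to 21.4 kcal/mol. As for the shift, going from B3LYP-D3(BJ)/def2-SVP to B3LYP/6-31G(d)//B3LYP-D3(BJ)/def2-SVP, in electronic energy in the gas phase, raises the barrier, counted from the separated molecules, by 5.5 kcal/mol. For the two sides it delivers a reaction energy of -5.2 kcal/mol in electronic energy between the separate, relaxed molecules of the two sides at B3LYP/6-31G(d)//B3LYP-D3(BJ)/def2-SVP in the gas phase.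

Keeping that basis set and changing the rest of the name, what then? The single points produce a barrier in electronic energy above the separated molecules at M06-2X/6-31G(d)//B3LYP-D3(BJ)/def2-SVP in the gas phase that comes to 17.1 kcal/mol. Against the geometry's own level, going from B3LYP-D3(BJ)/def2-SVP to M06-2X/6-31G(d)//B3LYP-D3(BJ)/def2-SVP, in electronic energy in the gas phase, raises the barrier, counted from the separated molecules, by 1.2 kcal/mol. The balance of the two sides appears as a reaction energy of -17.5 kcal/mol in electronic energy between the separate, relaxed molecules of the two sides at M06-2X/6-31G(d)//B3LYP-D3(BJ)/def2-SVP in the gas phase.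

One level remains, with yet another basis set. Its result for the two sides is a reaction energy of -12.5 kcal/mol in electronic energy between the separate, relaxed molecules of the two sides at ωB97M-V/def2-TZVP//B3LYP-D3(BJ)/def2-SVP in the gas phase. For the climb it has a barrier in electronic energy above the separated molecules at ωB97M-V/def2-TZVP//B3LYP-D3(BJ)/def2-SVP in the gas phase that comes to 19.5 kcal/mol. Set beside the starting value, going from B3LYP-D3(BJ)/def2-SVP to ωB97M-V/def2-TZVP//B3LYP-D3(BJ)/def2-SVP, in electronic energy in the gas phase, raises the barrier, counted from the separated molecules, by 3.6 kcal/mol.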